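Bonds to make and break, by label, starting from this drawing: `O=C[C:1]([CH:2]=[CH2:5])=[CH2:8].C[C:4](c1ccccc1)=[S:3]>>C[C@:4]1(c2ccccc2)[CH2:5][CH:2]=[C:1](C=O)[CH2:8][S:3]1`. As drawn, from left to right, this step is a hetero-Diels-Alder reaction of a diene with a thiocarbonyl compound. C5-C4 forms and C8-S3 forms, so two bonds are new on the product side. Each of them joins one end of the diene to one atom of the thiocarbonyl group. No atom pair comes apart completely; what is gone is a double bond in three places. C4-S3 drops to a single bond. C5-C2 drops to a single bond, and C1-C8 drops to a single bond as well. C2-C1 rises to a double bond.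

Now the molecules, left side first. The diene is `[CH2:5]=[CH:2][C:1](=[CH2:8])C=O`, its chain running C5, C2, C1, C8. C5 and C8 are the methylene ends, C2 carries one hydrogen, and C1 carries an aldehyde group. The other molecule is `C[C:4](=[S:3])c1ccccc1`, where C4 is the thiocarbonyl carbon, bearing a methyl group and a phenyl ring, and S3 is its sulfur.

The right side is one molecule, `C[C@:4]1(c2ccccc2)[CH2:5][CH:2]=[C:1](C=O)[CH2:8][S:3]1`, with a six-membered ring that reads S3, C4, C5, C2, C1, C8 and back to S3. Sulfur is the one heteroatom in that ring. C8, the diene end next to the aldehyde-bearing C1, is bonded to S3 in the product, and C5, the other end, is bonded to C4. C4 bears four different substituents: S3, C5, the methyl group and the phenyl ring. The drawing gives C4 a defined configuration. The aldehyde group stands on C1, one of the two carbons of the ring double bond.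

Both levels are run on one set of geometries, from B3LYP-D3(BJ)/def2-SVP; all energies are electronic energies in the gas phase; each reaction energy is taken between the separate, relaxed molecules of the two sides. The reaction energy of this step is -39.1 kcal/mol at B3LYP-D3(BJ)/def2-SVP, -34.5 kcal/mol at B3LYP-D3(BJ)/def2-TZVP, a shift of +4.6 kcal/mol. In this class, with 160 steps counted, the same change of level shifts the reaction energy by +5.4 kcal/mol in the median, by +4.4 kcal/mol to +6.3 kcal/mol in eight of ten; this step, one of those counted, lies inside that span. Given a further step of the class, add 5.4 kcal/mol to its reaction energy at B3LYP-D3(BJ)/def2-SVP to estimate the one at B3LYP-D3(BJ)/def2-TZVP, usually to within 1.0 kcal/mol (how far that span reaches from its median); such a margin covers the move from one level to the other and says nothing of the error left at the second. Applied to this step, the rule turns -39.1 kcal/mol into -33.7 kcal/mol (plus 5.4 kcal/mol); the value computed at B3LYP-D3(BJ)/def2-TZVP is -34.5 kcal/mol, 0.8 kcal/mol away, inside the margin; if the 5.4 kcal/mol is left out, the gap comes to 4.6 kcal/mol.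

How often such an estimate holds was counted on some computed cases of the class; for further cases it may hold less often.

B3LYP-D3(BJ)/def2-TZVP puts this step's reaction energy too high: on the same geometries ωB97M-V/def2-TZVP gives -43.2 kcal/mol.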